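Student: When people quote the barrier for this step, which number do they actually mean?

Tutor: Start with the drawing, `[cH:10]1[cH:1][n:5][n:8][cH:11][n:7]1.CC(=O)O[CH:6]=[CH2:2]>>CC(=O)O[C@@H:6]1[C@@H:11]2[N:8]=[N:5][C@@H:1]([CH:10]=[N:7]2)[CH2:2]1`. On the alkene, C6 carries the oxygen of the acetate group, and C2 at the other end is a bare methylene end. In the azine ring, C11 carries a hydrogen and sits between N7 and N8, while C1 carries a hydrogen and sits between N5 and C10. Comparing the two sides of the arrow, two new bonds appear: C1-C2 forms and C11-C6 forms. N5-N8 rises to a double bond, C10-N7 rises to a double bond, and C2-C6 drops to a single bond. As drawn, from left to right, this step is a Diels-Alder reaction of an azine with an alkene.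

So, how high is the saddle point on the way from these two molecules to the product? And how many correct numbers can that one saddle point carry? What follows is electronic energy at ωB97M-V/def2-TZVP on geometries from B3LYP-D3(BJ)/def2-SVP in the gas phase wherever nothing else is named, with each barrier counted from the separated molecules. The saddle point carries a 21.0 kcal/mol barrier in electronic energy above the separated molecules at ωB97M-V/def2-TZVP//B3LYP-D3(BJ)/def2-SVP in the gas phase.

Now walk along the kinds of energy, one at a time. Vibrations enter with the zero-point motion that every molecule keeps. This step brings a 22.6 kcal/mol barrier in electronic energy with zero-point energy above the separated molecules at ωB97M-V/def2-TZVP//B3LYP-D3(BJ)/def2-SVP in the gas phase. Enthalpy is next on the ladder. Here the calculation has a 21.7 kcal/mol barrier in enthalpy above the separated molecules at ωB97M-V/def2-TZVP//B3LYP-D3(BJ)/def2-SVP in the gas phase.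

The next rung treats all vibrations as harmonic. This treatment reaches a 36.1 kcal/mol barrier in free energy (harmonic, 1 atm) above the separated molecules at ωB97M-V/def2-TZVP//B3LYP-D3(BJ)/def2-SVP in the gas phase. The free energy of activation is the difference between the saddle point and the starting molecules in their standard state, and it is the quantity that rate theory connects to a rate constant. Going from electronic energy to free energy (harmonic, 1 atm) at B3LYP-D3(BJ)/def2-SVP in the gas phase raises the barrier, counted from the separated molecules, by 15.2 kcal/mol.

The low modes can be handled differently. That treatment brings a 36.5 kcal/mol barrier in free energy (low modes after Grimme, 1 atm) above the separated molecules at ωB97M-V/def2-TZVP//B3LYP-D3(BJ)/def2-SVP in the gas phase. The last choice on the ladder is the standard state. Changing it gives a 34.2 kcal/mol barrier in free energy (harmonic, 1 M) above the separated molecules at ωB97M-V/def2-TZVP//B3LYP-D3(BJ)/def2-SVP in the gas phase. The same change, taken with the other treatment of low modes, brings a 34.6 kcal/mol barrier in free energy (low modes after Grimme, 1 M) above the separated molecules at ωB97M-V/def2-TZVP//B3LYP-D3(BJ)/def2-SVP in the gas phase.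

Where does the step lead? It ends at the bridged product, `CC(=O)O[C@H]1C[C@@H]2C=N[C@H]1N=N2`. For the step as a whole, the calculation has a -12.7 kcal/mol reaction energy in electronic energy between the minima at the two ends of the path at ωB97M-V/def2-TZVP//B3LYP-D3(BJ)/def2-SVP in the gas phase. The geometry method on its own gives a -6.6 kcal/mol reaction energy in electronic energy between the minima at the two ends of the path at B3LYP-D3(BJ)/def2-SVP in the gas phase.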